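Before trusting any barrier, look at what the drawing says. In `C[CH2:7][CH:2](O)[CH:4](N)[CH:8]=O` the carbon C2 carries a hydroxyl group and the methylene C7 of an ethyl group. Its neighbour C4 carries an amino group and the aldehyde carbon C8. So the two carbons in the middle each hold a heteroatom and one carbon substituent, and the two substituents sit on adjacent positions.

The products are `N/[CH:4]=[CH:2]/O` and `C[CH2:7][CH:8]=O`. What has to happen to get there? C2-C7 breaks and C4-C8 breaks, which frees the ethyl group and the formyl group from the backbone. C7-C8 forms, which joins those two fragments into the new aldehyde. C2-C4 rises to a double bond, and the hydroxyl and amino groups stay where they were, one on each end of it. At the saddle point the reacting atoms C2, C4, C8 and C7 form a ring of four atoms.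

How high is a barrier for which two carbon-carbon bonds are given up in the same step? A sceptic asks beforehand what any such number refers to. The convention is this: what follows is electronic energy at B3LYP-D3(BJ)/def2-SVP in the gas phase wherever nothing else is named, with each barrier counted from the minimum at the reactant end of the path. The saddle point and the minima on both sides were optimised at that level, and every other level is a single point on those structures.

On its own geometries the step has a 76.9 kcal/mol barrier in electronic energy above the minimum at the reactant end of the path at B3LYP-D3(BJ)/def2-SVP in the gas phase. And where do the products lie? The path ends with a reaction energy in electronic energy between the minima at the two ends of the path at B3LYP-D3(BJ)/def2-SVP in the gas phase that comes to 16.8 kcal/mol.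

What does the dispersion term contribute to that number? With the term left out, the calculation finds a 77.4 kcal/mol barrier in electronic energy above the minimum at the reactant end of the path at B3LYP/def2-SVP//B3LYP-D3(BJ)/def2-SVP in the gas phase. Put as a shift, at B3LYP-D3(BJ)/def2-SVP, in electronic energy, the D3(BJ) dispersion term moves the barrier, counted from the minimum at the reactant end of the path, by 0.6 kcal/mol, which counts as about the same. The same single points yield a reaction energy in electronic energy between the minima at the two ends of the path at B3LYP/def2-SVP//B3LYP-D3(BJ)/def2-SVP in the gas phase that comes to 15.6 kcal/mol.

What remains is the third level, which differs in both its parts. There the step shows an 80.9 kcal/mol barrier in electronic energy above the minimum at the reactant end of the path at ωB97M-V/def2-TZVP//B3LYP-D3(BJ)/def2-SVP in the gas phase, and the two ends of the path are separated by a reaction energy in electronic energy between the minima at the two ends of the path at ωB97M-V/def2-TZVP//B3LYP-D3(BJ)/def2-SVP in the gas phase that comes to 18.7 kcal/mol. How does that barrier stand against the one at the geometry's own level? By the computed values, in electronic energy in the gas phase, the change from B3LYP-D3(BJ)/def2-SVP to ωB97M-V/def2-TZVP//B3LYP-D3(BJ)/def2-SVP raises the barrier, counted from the minimum at the reactant end of the path, by 4.1 kcal/mol.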